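A: On seeing `C/[C:2]([C:6](=O)[C:7](C)(C)C)=[CH:1]\N` beside `C[C:2](=[C:6]=O)[CH:1](N)[C:7](C)(C)C`, the forecaster thought of a shift of the tert-butyl carbon along a span of three carbons. It reasoned that a saturated alkyl group migrating in so closed a geometry should be costly.

B: What do the drawn structures themselves say?

A: In the reactant C7 is bonded to the carbonyl carbon C6. In the product it is bonded to C1, the carbon that bears the amino group. So C7-C6 breaks and C7-C1 forms. C6-C2 rises to a double bond, and C2-C1 drops to a single bond. The reacting atoms C7, C6, C2 and C1 make a ring of four atoms at the saddle point.

B: How did the forecaster arrive at a height for the barrier?

A: The forecaster reasoned that the amino group pushes electron density toward the carbonyl oxygen, so that the reactant should be well stabilised. It thought that the tertiary carbon would tolerate a partly bonded state as a migrating group. The forecaster judged the product to be the less comfortable side, so the step should be uphill. From that it expected a high barrier.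

B: And the look of the transition state?

A: The forecaster argued that an uphill step should have a late, product-like transition state. It expected the new bond to C1 to be somewhat shorter there than the bond to C6 that is being given up.

B: Then the geometry comes next. Where does C7 stand at the saddle point?

A: The calculation gives lengths of 2.46 Å for C7-C1 and 2.35 Å for C7-C6 at the transition state.

B: And the bond orders?

A: A word on definitions: charges are IAO charges and bond orders are Wiberg bond orders in the IAO basis, at B3LYP-D3(BJ)/def2-SVP on the data set's geometries. On that footing the calculation gives a C7-C1 bond order of 0.29 at the transition state and a C7-C6 bond order of 0.32. For the two bonds of the carbon chain it gives a C6-C2 bond order of 1.49 and a C2-C1 bond order of 1.15.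

B: How far has each of the two bonds to C7 come?

A: On the shares of change: C7-C1 stands at 30% of its change in bond order, and C7-C6 stands at 67% of its change in bond order. On the two as a pair: on average the two forming and breaking bonds stand at 48% of their change in bond order.

B: Now the energies. What is the convention?

A: In this conversation what follows is electronic energy at B3LYP-D3/TZVP in the gas phase wherever nothing else is named, with each barrier counted from the reactant as the data set optimised it on its own. The saddle point and the energies, at B3LYP-D3/TZVP, come from the RGD1 data set, which assigned the saddle point to this reaction with a trained classifier and reports no path followed from it at a DFT level; ours, on the data set's geometries, are the bond orders and charges, at B3LYP-D3(BJ)/def2-SVP.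

B: How high is the climb?

A: The calculation gives a 71.7 kcal/mol barrier in electronic energy at B3LYP-D3/TZVP in the gas phase (above the reactant as the data set optimised it on its own).

B: And the balance between the two sides?

A: The calculation gives a reaction energy in electronic energy at B3LYP-D3/TZVP in the gas phase (between the molecules of the two sides, each as the data set optimised it on its own) that comes to 15.0 kcal/mol. For the back reaction it gives a reverse barrier of 56.7 kcal/mol in electronic energy at B3LYP-D3/TZVP in the gas phase (above the product as the data set optimised it on its own).

B: Then the forecast, item by item. The barrier?

A: On the barrier: the blind forecast of 56.0 kcal/mol for the barrier in electronic energy at B3LYP-D3/TZVP in the gas phase (above the reactant as the data set optimised it on its own) came out 15.7 kcal/mol too low.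

B: The position of the transition state?

A: On its position: the blind forecast that the transition state would be late does not hold: the transition state is central.

B: The two lengths?

A: On the forming bond: the blind forecast of 2.15 Å for C7-C1 at the transition state came out 0.31 Å too short. On the breaking bond: the forecast of 2.25 Å for C7-C6 came out 0.10 Å too short, which counts as a hit.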